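What sits at the reacting atoms, as drawn: `C[C:8]#[N+:2][C-:9](c1ccoc1)[CH:10]=[C:1](C)[CH3:7]>>C/[CH:8]=[N:2]/[C:9](c1ccoc1)=[CH:10]\[C:1](C)=[CH2:7]`. As drawn, from left to right, this step is a [1,6] shift of hydrogen from a methyl group, cis to the dipole on the far carbon of the vinyl group, to the nitrile carbon of a C-vinyl nitrile ylide, giving a 2-azatriene. On the left, C8 carries a methyl group and a triple bond to N2, and N2 holds the formal positive charge. C9, the other neighbour of N2, holds the formal negative charge. C9 also bears C10 and a furan ring, joined through a ring carbon one atom removed from the oxygen. C10 has one hydrogen and a double bond to C1. C1 bears two methyl groups, and one of them is C7, which carries H7. On the right there are no formal charges. H7 passes from C7 to C8: H7-C7 breaks and H7-C8 forms. C8 then has a methyl group, the former H7 and a double bond to N2. C7-C1 rises to a double bond, with C7 now a methylene end. C1-C10 drops to a single bond. C10-C9 rises to a double bond, and this carbon-carbon double bond has the furan ring and N2 on C9. Every barrier here is an electronic energy at B3LYP-D3(BJ)/def2-SVP; the zero of every barrier is the reactant at its lowest located minimum; no structure was relaxed in a solvent model: each such model acts on the gas-phase geometries as they are. In the gas phase this step's barrier is 11.3 kcal/mol; in a conductor-like polarizable continuum model of toluene it is 11.7 kcal/mol; that makes a shift of +0.4 kcal/mol. In the class as counted, 166 steps, the median shift of the barrier is +0.6 kcal/mol; eight of ten lie between +0.4 kcal/mol and +0.8 kcal/mol; this step is one of the counted; it lies at the lower edge of that span. If a further step of this class is in question, to get the barrier in the conductor-like model of toluene, add 0.6 kcal/mol to the one in the gas phase, plus or minus 0.2 kcal/mol, the farthest that the span runs from its median; the margin speaks of the shift alone and leaves open whether the continuum model is right. Carried out on this step, the rule gives 11.3 kcal/mol plus 0.6 kcal/mol, that is 11.9 kcal/mol, beside 11.7 kcal/mol computed in the conductor-like model of toluene, so that 0.2 kcal/mol lies between the two, inside the margin; without the 0.6 kcal/mol of the rule the gap is 0.4 kcal/mol.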